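I start with what is drawn. One reactant is `N[C:3](O)=[O:4]`: the carbon C3 carries a nitrogen, an oxygen with its hydrogen, and a double bond to O4. The other reactant is `C[C:6](C)=[NH:9]`: the carbon C6 carries two carbon groups and a double bond to N9, and N9 holds one hydrogen. The product is `C[C:6]1(C)[O:4][C:3](N)(O)[NH:9]1`. I trace its ring: C6, O4, C3, N9, back to C6. Four atoms as drawn.

Now the bonds. N9-C3 forms. C6-O4 forms. C3-O4 drops to a single bond. C6-N9 drops to a single bond. Nothing breaks outright. Two double bonds lie against one another and close up.

How high is the climb for such a closure? I have nothing for this case yet. I turn to the relatives. What makes them relatives at all?

The class is defined by the bonds that form and change their bond order (N9-C3 and C6-O4 form, and C3-O4 and C6-N9 change their bond order), by two reactant molecules and by the RGD1 data set, computed anew at B3LYP-D3(BJ)/def2-SVP; nothing else is shared by rule. The numbers of the class are counted over the 34 reactions of this class from the RGD1 data set that we have computed anew, each with a path of our own that joins its two ends.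

Before I take an energy, I fix the convention: unless something else is named, an energy here is an electronic energy at ωB97M-V/def2-TZVP on geometries from B3LYP-D3(BJ)/def2-SVP in the gas phase, and a barrier is counted from the complex of the two partners.

My anchor is a median barrier of the class of 41.6 kcal/mol in electronic energy above the complex of the two partners. That number is a median, and it is not this reaction's barrier. Beside it stands a median reaction energy of the class of 15.1 kcal/mol in electronic energy.

What does the card say for my own case, and how good was that? The answer comes in one clause: the class card's estimate of 41.2 kcal/mol for the barrier in electronic energy above the complex of the two partners at ωB97M-V/def2-TZVP//B3LYP-D3(BJ)/def2-SVP in the gas phase, made without this reaction, came out 13.9 kcal/mol too low. How well does this way of estimating do across its own set? The count over those reactions yields a mean absolute error of 10.0 kcal/mol for the card's own estimate of the barrier in electronic energy (the median of the other members), each member left out in turn. Also, for 18% of the members the left-out estimate lies within two kcal/mol of the calculated barrier.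

Now this reaction's own energies. The calculation finds a 55.1 kcal/mol barrier in electronic energy above the complex of the two partners at ωB97M-V/def2-TZVP//B3LYP-D3(BJ)/def2-SVP in the gas phase. From end to end, the path has a reaction energy of 21.8 kcal/mol in electronic energy between the minima at the two ends of the path at ωB97M-V/def2-TZVP//B3LYP-D3(BJ)/def2-SVP in the gas phase.

Where on the path does the saddle point lie? By the computed path, the transition state is central.

Which of the two new bonds has come further there? I need a yardstick for that question: the bond orders are of Wiberg's kind, in the IAO basis, at B3LYP-D3(BJ)/def2-SVP. By that yardstick, C6-O4 and N9-C3 are about equally far along at the transition state.

The lengths are left. I take the set before my own case. Its saddle points show a median N9-C3 length of 1.96 Å at the transition states of the class and a 90th-percentile N9-C3 length of 2.22 Å. For the other new bond they show a median C6-O4 length of 1.83 Å.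

How close did the card come for my two distances? For the nitrogen-carbon contact, the class card's estimate of 1.98 Å for N9-C3 at the transition state, made without this reaction, came out 0.04 Å too long. For the carbon-oxygen contact, the class card's estimate of 1.84 Å for C6-O4 at the transition state, made without this reaction, came out 0.02 Å too long. The optimised saddle point of this reaction itself, a ring of four reacting atoms, has lengths of 1.94 Å for N9-C3 and 1.82 Å for C6-O4 at the transition state.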